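`[CH:2]#[N+:7][S-:6].c1ccc(/[CH:1]=[N:4]/C2CC2)cc1`

Start with the imine. C1 carries a phenyl ring and one hydrogen, and N4, at the other end of the double bond, carries a cyclopropyl group. So both ends of that double bond have a substituent, and the phenyl ring is joined straight to the carbon that reacts. The other partner, the nitrile sulfide, is a short chain of three heavy atoms with nothing on it but one hydrogen: C2 bears that hydrogen and is triple-bonded to N7, and N7 is joined to S6. N7 is drawn with a formal plus charge and S6 with a formal minus charge. The step as drawn is `[CH:2]#[N+:7][S-:6].c1ccc(/[CH:1]=[N:4]/C2CC2)cc1>>c1ccc([C@H:1]2[CH:2]=[N:7][S:6][N:4]2C2CC2)cc1`.

Reading the two sides against each other, two bonds form: C2-C1 and S6-N4. C1 ends up bonded to C2 as well as to the phenyl ring, and N4 ends up bonded to S6 as well as to the cyclopropyl group. C1-N4 drops to a single bond. C2-N7 is drawn triple on the left and double on the right. The formal charges are gone on the right. The product holds a five-membered ring. In that ring S6 is flanked by N7 and N4, and C1 is flanked by C2 and N4. C1 is drawn as a stereocentre on the right. The phenyl ring and the cyclopropyl group come through the drawing untouched.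

The step drawn here, read from left to right, is a 1,3-dipolar cycloaddition of a nitrile sulfide to an imine. This way round is one of two ways in which these two partners could add; calculation alone does not settle which way such partners take in an experiment.

What a chemist wants from the calculation is the height of the climb and the place of its top. The level is B3LYP-D3(BJ)/def2-SVP in the gas phase, the energies are given in electronic energy and a barrier is counted from the complex of the two partners, unless something else is named. By bond order is meant the Wiberg bond order in the IAO basis.

Look at the new bonds C2-C1 and S6-N4: at 3% of the stretch of the path in which the bonds change, the electronic energy at B3LYP-D3(BJ)/def2-SVP in the gas phase is 9.5 kcal/mol above the complex of the two partners, with C2-C1 at 2.58 Å (bond order 0.06), S6-N4 at 2.85 Å (0.06).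

Where does the transition state lie? The transition state lies at 38% of the stretch of the path in which the bonds change. How high does it stand? The calculation finds an 18.2 kcal/mol barrier at B3LYP-D3(BJ)/def2-SVP in the gas phase, in electronic energy, above the complex of the two partners. Right beside it stands a 21.6 kcal/mol barrier at ωB97M-V/def2-TZVP//B3LYP-D3(BJ)/def2-SVP in the gas phase, in electronic energy, above the complex of the two partners. How far have the bond changes come at that point? Judged by how far the bond changes have come at the transition state, 37% on average (under 40% early, over 60% late), the transition state is early; the per cent of the stretch says where it lies on the way, which is another measure. The path has a single stage.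

Back to C2-C1 and S6-N4 once more: at 77% of the stretch of the path in which the bonds change, the electronic energy at B3LYP-D3(BJ)/def2-SVP in the gas phase is 1.3 kcal/mol above the complex of the two partners, with C2-C1 at 1.56 Å (bond order 0.91), S6-N4 at 2.26 Å (0.70).

The point at 77% of that stretch is not the path's end: its energy stands 18.9 kcal/mol above the minimum at the product end of the path. The step has a reaction energy of -17.6 kcal/mol at B3LYP-D3(BJ)/def2-SVP in the gas phase, in electronic energy, between the minima at the two ends of the path. B3LYP-D3(BJ)/def2-SVP puts this step's reaction energy too high: on the same geometries ωB97M-V/def2-TZVP gives -29.2 kcal/mol.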